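The tetrazole ring of `Fc1ccccc1-[n:3]1[n:1][n:8][c:7](C(F)(F)F)[n:9]1` bears a fluorophenyl group on N3 and a trifluoromethyl group on C7. The fluorine of the aryl group stands on the carbon next to the one attached to N3. Around the ring, N9 links N3 to C7, and N1 and N8 link them the other way. The step as drawn is `Fc1ccccc1-[n:3]1[n:1][n:8][c:7](C(F)(F)F)[n:9]1>>Fc1ccccc1[N-:3][N+:9]#[C:7]C(F)(F)F.[N:1]#[N:8]`.

As drawn, from left to right, this step is a loss of dinitrogen from a 2,5-disubstituted tetrazole to a nitrile imine.

C7-N8 and N3-N1 break, N1 and N8 leave as `N#N`, and N3, N9 and C7 remain in `Fc1ccccc1[N-][N+]#CC(F)(F)F`.

The forecaster reasoned that the main cost would be the lost stabilisation of the ring. It reasoned that the incipient triple bond of dinitrogen and the bonding of the dipole would repay that cost only in part. The forecaster thought that the fluorophenyl group would ease the barrier a little by delocalizing the negative charge on N3. The trifluoromethyl group on the carbon was expected to push the barrier up and to make the reaction energy less favorable. The forecaster judged dinitrogen an extremely stable product and the nitrile imine a high-energy dipole; it concluded that the step should be uphill in electronic energy.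

A height for the saddle point needs a convention. Barriers are counted from the reactant at its lowest located minimum; unless something else is named they are given in electronic energy, in the gas phase, at ωB97M-V/def2-TZVP//B3LYP-D3(BJ)/def2-SVP. The calculation gives a barrier of 46.2 kcal/mol in electronic energy above the reactant at its lowest located minimum at ωB97M-V/def2-TZVP//B3LYP-D3(BJ)/def2-SVP in the gas phase. The blind forecast of 43.0 kcal/mol for the barrier in electronic energy above the reactant at its lowest located minimum at ωB97M-V/def2-TZVP//B3LYP-D3(BJ)/def2-SVP in the gas phase lies 3.2 kcal/mol under the calculated value.

The kinds of energy can now be taken in turn. The first correction brings a barrier of 42.6 kcal/mol in electronic energy with zero-point energy above the reactant at its lowest located minimum at ωB97M-V/def2-TZVP//B3LYP-D3(BJ)/def2-SVP in the gas phase. Next comes a barrier of 43.3 kcal/mol in enthalpy above the reactant at its lowest located minimum at ωB97M-V/def2-TZVP//B3LYP-D3(BJ)/def2-SVP in the gas phase. The same saddle point then shows a barrier of 41.9 kcal/mol in free energy (harmonic, 1 atm) above the reactant at its lowest located minimum at ωB97M-V/def2-TZVP//B3LYP-D3(BJ)/def2-SVP in the gas phase. Going from electronic energy to free energy (harmonic, 1 atm) at B3LYP-D3(BJ)/def2-SVP in the gas phase lowers the barrier, counted from the reactant at its lowest located minimum, by 4.3 kcal/mol.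

The treatment of low modes after Grimme places the entropy of each vibration between that of a harmonic oscillator and that of a free rotor, the closer to the rotor the softer the vibration, while zero-point energy and enthalpy stay harmonic. That treatment yields a barrier of 42.1 kcal/mol in free energy (low modes after Grimme, 1 atm) above the reactant at its lowest located minimum at ωB97M-V/def2-TZVP//B3LYP-D3(BJ)/def2-SVP in the gas phase. The other standard state appears in two further values: a barrier of 41.9 kcal/mol in free energy (harmonic, 1 M) above the reactant at its lowest located minimum at ωB97M-V/def2-TZVP//B3LYP-D3(BJ)/def2-SVP in the gas phase and a barrier of 42.1 kcal/mol in free energy (low modes after Grimme, 1 M) above the reactant at its lowest located minimum at ωB97M-V/def2-TZVP//B3LYP-D3(BJ)/def2-SVP in the gas phase.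

The count can also start elsewhere. Taken from the end of the path itself, the climb comes out as a barrier of 46.2 kcal/mol in electronic energy above the minimum at the reactant end of the path at ωB97M-V/def2-TZVP//B3LYP-D3(BJ)/def2-SVP in the gas phase.

Now for where the step leads. The path ends with a 19.6 kcal/mol reaction energy in electronic energy between the minima at the two ends of the path at ωB97M-V/def2-TZVP//B3LYP-D3(BJ)/def2-SVP in the gas phase. The geometry method gives a 16.7 kcal/mol reaction energy in electronic energy between the minima at the two ends of the path at B3LYP-D3(BJ)/def2-SVP in the gas phase. The separated products show a 20.3 kcal/mol reaction energy in electronic energy between the separate, relaxed molecules of the two sides at ωB97M-V/def2-TZVP//B3LYP-D3(BJ)/def2-SVP in the gas phase. The blind forecast of 12.0 kcal/mol for the reaction energy in electronic energy between the separate, relaxed molecules of the two sides at ωB97M-V/def2-TZVP//B3LYP-D3(BJ)/def2-SVP in the gas phase lies 8.3 kcal/mol under the calculated value.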